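As drawn, the diene `[CH2:2]=[CH:1][C:9](=[CH2:7])C(F)(F)F` carries a trifluoromethyl group on the inner carbon C9, which is joined to the methylene end C7 on one side and to C1 on the other; C1 in turn bears the second methylene end, C2. The partner `[O:6]=[CH:3]c1cccs1` is an aldehyde whose carbonyl carbon C3 sits directly on a thiophene ring and is doubly bonded to O6. In the product `FC(F)(F)[C:9]1=[CH:1][CH2:2][O:6][C@@H:3](c2cccs2)[CH2:7]1` two new bonds are present: C7-C3 forms and C2-O6 forms. C9-C1 rises to a double bond, while C7-C9, C1-C2 and C3-O6 each drop to a single bond. The reacting atoms form a ring of six at the transition state, in the exo arrangement.

From the structures alone, the forecaster reasoned that the trifluoromethyl group should pull density out of the diene. It reasoned that the aldehyde would be no willing donor either, and that its carbonyl should be steadied by the attached thiophene. With so little charge transfer to draw on, the barrier was expected to lie above that of an all-carbon cycloaddition. For the reaction energy, the forecaster argued that a strong carbonyl pi bond would be spent and that the aldehyde should give up its conjugation with the ring. The release of energy was expected to fall short of the all-carbon case.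

Before any energy is quoted, a convention is needed: the level is ωB97M-V/def2-TZVP//B3LYP-D3(BJ)/def2-SVP in the gas phase and the energies are given in electronic energy, unless something else is named; a barrier is counted from the separated molecules. For this saddle point the calculation finds a barrier of 27.8 kcal/mol in electronic energy above the separated molecules at ωB97M-V/def2-TZVP//B3LYP-D3(BJ)/def2-SVP in the gas phase. On the height of the step, the blind forecast of 31.0 kcal/mol for the barrier in electronic energy above the separated molecules at ωB97M-V/def2-TZVP//B3LYP-D3(BJ)/def2-SVP in the gas phase came out 3.2 kcal/mol too high. The product side comes with a reaction energy in electronic energy between the separate, relaxed molecules of the two sides at ωB97M-V/def2-TZVP//B3LYP-D3(BJ)/def2-SVP in the gas phase that comes to -25.8 kcal/mol. The blind forecast of -17.0 kcal/mol for the reaction energy in electronic energy between the separate, relaxed molecules of the two sides at ωB97M-V/def2-TZVP//B3LYP-D3(BJ)/def2-SVP in the gas phase came out 8.8 kcal/mol too high.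

The same saddle point can be quoted in other kinds of energy. With vibrational corrections, going from electronic energy to electronic energy with zero-point energy at B3LYP-D3(BJ)/def2-SVP in the gas phase raises the barrier, counted from the separated molecules, by 1.5 kcal/mol. Next, going from electronic energy to enthalpy at B3LYP-D3(BJ)/def2-SVP in the gas phase moves the barrier, counted from the separated molecules, by 0.8 kcal/mol, which counts as about the same. The free energy of activation is the difference in free energy between the saddle point and the starting molecules, thermal and entropic terms included, at a stated standard state. In that kind the optimised structures yield a barrier of 41.9 kcal/mol in free energy (harmonic, 1 atm) above the separated molecules at ωB97M-V/def2-TZVP//B3LYP-D3(BJ)/def2-SVP in the gas phase. Treating the low modes differently leads to a barrier of 43.4 kcal/mol in free energy (low modes after Grimme, 1 atm) above the separated molecules at ωB97M-V/def2-TZVP//B3LYP-D3(BJ)/def2-SVP in the gas phase, and the other standard state to a barrier of 41.5 kcal/mol in free energy (low modes after Grimme, 1 M) above the separated molecules at ωB97M-V/def2-TZVP//B3LYP-D3(BJ)/def2-SVP in the gas phase.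

The level of theory remains to be varied: on the geometries optimised at B3LYP-D3(BJ)/def2-SVP, the saddle point's and those of the minima on both sides, the barrier in electronic energy above the separated molecules in the gas phase comes to 21.7 kcal/mol at B3LYP-D3(BJ)/def2-SVP, 25.7 kcal/mol at B3LYP-D3(BJ)/def2-TZVP, 26.2 kcal/mol at M06-2X/6-311+G(d,p), 29.2 kcal/mol at ωB97X-D/def2-TZVP and 27.8 kcal/mol at ωB97M-V/def2-TZVP.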